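What does this molecule turn into, and which of its bonds change on the way there?

Let us start with the drawing and with the two atoms that meet, the ends of the chain in `c1ccc([C:6]#[N+:5][N-:9][C:4](C2CCC2)=[CH2:3])cc1`, which becomes `c1ccc([C:6]2=[N:5][N:9]=[C:4](C3CCC3)[CH2:3]2)cc1`: C6 carries a phenyl ring, and C3 is a methylene end, attached to C4, which carries a cyclobutyl ring. As drawn, from left to right, this step is a 1,5-electrocyclisation of an N-vinyl nitrile imine.

Now take each side in turn. The molecule on the left is an open chain that runs from C6 through N5, N9 and C4 to C3. It has two formal charges, a positive one on N5 and a negative one on N9, and these sit on neighbouring atoms. The molecule on the right is a five-membered ring made of those same five atoms, and it has no formal charge at all.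

One new bond appears on the product side: C6-C3 forms, and this is the bond that closes the ring. No link between two atoms is gone from the drawing; what is gone is part of the multiple bonding. C6-N5 is drawn triple on the left and double on the right. N9-C4 rises to a double bond. C4-C3 drops to a single bond. Within the new ring, C3 is the one atom that has no drawn double bond.

The level is B3LYP-D3(BJ)/def2-SVP in the gas phase, for geometries and harmonic frequencies too; a reaction energy here is the product side's energy less the reactant side's, taken between the reactant and the product, each at its lowest located minimum; the class is one in which one molecule becomes another; each species counts as an ideal gas at 1 atm, 298.15 K. The correction of this step is +3.3 kcal/mol: its reaction energy is -39.7 kcal/mol in electronic energy and -36.4 kcal/mol in free energy. Zero-point energy and thermal enthalpy give +0.7 kcal/mol of the correction, the entropy term +2.6 kcal/mol. Class aside, over 14,077 computed steps in which one molecule becomes another, none larger than 26 non-hydrogen atoms, the median correction is 0.0 kcal/mol, four in five from -1.7 kcal/mol to +2.8 kcal/mol; where no class is known, nothing is added to the electronic reaction energy; keep a margin of 2.8 kcal/mol. The 133 steps counted for this class have their median correction at +3.5 kcal/mol, and four in five of the corrections lie between +2.4 kcal/mol and +4.0 kcal/mol; this step's own correction lies inside that range. The reaction energy in free energy of a further step of this class is estimated by its electronic reaction energy plus 3.5 kcal/mol, the margin being 1.1 kcal/mol, as far as that range reaches from the median; such a margin covers the correction alone and says nothing of how accurate either reaction energy is. This step by the coarser rule: -39.7 kcal/mol unchanged, against -36.4 kcal/mol from the calculation, a gap of 3.3 kcal/mol, outside that rule's margin of 2.8 kcal/mol. The class's rule yields -39.7 kcal/mol plus 3.5 kcal/mol, that is -36.2 kcal/mol, and leaves 0.2 kcal/mol to the computed -36.4 kcal/mol: inside the class's margin of 1.1 kcal/mol; on this step the class's rule is the closer of the two. B3LYP-D3(BJ)/def2-SVP puts this step's electronic reaction energy too high: on the same geometries ωB97M-V/def2-TZVP gives -51.2 kcal/mol.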